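Notes to self on this cycloaddition pair. Read the drawing before anything else. One molecule is `C1C[N+:4]([O-:1])=[CH:2]C1`, a cyclic nitrone: a five-membered ring that holds both N4 and C2. N4 carries the positive formal charge and O1 the negative one, and O1 hangs off N4 with nothing else on it. C2 is double-bonded to N4, carries one hydrogen and is tied to a ring methylene. The other molecule is `FC[C:3]#[CH:9]`, a terminal alkyne. C3 bears the fluoromethyl group and C9 bears a bare hydrogen, and that is all that tells the two ends of the triple bond apart.

Each end of the dipole has to find one end of the triple bond, and there are two ways to pair them. One is the substituted carbon at carbon path, `C1C[N+:4]([O-:1])=[CH:2]C1.FC[C:3]#[CH:9]>>FC[C:3]1=[CH:9][O:1][N:4]2CCC[C@H:2]21`: C2-C3 forms and O1-C9 forms, giving `FCC1=CON2CCC[C@@H]12`. The other is the substituted carbon at oxygen path, `C1C[N+:4]([O-:1])=[CH:2]C1.FC[C:3]#[CH:9]>>FC[C:3]1=[CH:9][C@H:2]2CCC[N:4]2[O:1]1`: C2-C9 forms and O1-C3 forms, giving `FC[C:3]1=[CH:9][C@H:2]2CCC[N:4]2[O:1]1`. Both paths make one carbon-carbon and one carbon-oxygen bond, so the whole question is which alkyne carbon goes where. In either case C2-N4 drops to a single bond, and the triple bond between C3 and C9 ends up drawn as a double bond inside the new ring. Each product keeps the old five-membered ring and has a second five-membered ring fused to it at N4 and C2.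

The forecaster reasoned that two things would decide the pairing. It reasoned that C2 would be the encumbered terminus and that O1 would be the exposed one. It reasoned that C3 at C2 would force the fluoromethyl group against the ring, whereas the bare C9 would sit there cleanly. The forecaster argued that O1 would be the nucleophilic end of the dipole and that fluorine would leave C3 somewhat electron-poor, so oxygen should pair with C3. The forecaster judged that this electronic bias would be small and would reinforce the other effect. The forecaster expected that the substituted carbon at oxygen path would have the lower barrier, and that the preference would be clear but not large.

Unless the sentence names something else, read every energy as electronic energy at ωB97M-V/def2-TZVP on geometries from B3LYP-D3(BJ)/def2-SVP in the gas phase and every barrier as measured from the separated molecules. On the order of the two barriers, the blind forecast that the substituted carbon at oxygen path would have the lower barrier holds: the barrier in electronic energy above the separated molecules at ωB97M-V/def2-TZVP//B3LYP-D3(BJ)/def2-SVP in the gas phase on the substituted carbon at carbon path, 10.4 kcal/mol, is higher than that on the substituted carbon at oxygen path, 8.9 kcal/mol. The blind forecast of 2.5 kcal/mol for the gap by which the substituted carbon at oxygen path would lie below the other, both barriers taken in electronic energy above the separated molecules at ωB97M-V/def2-TZVP//B3LYP-D3(BJ)/def2-SVP in the gas phase, came out 1.0 kcal/mol too large, which counts as a hit. Written as the computed gap, the barrier in electronic energy above the separated molecules at ωB97M-V/def2-TZVP//B3LYP-D3(BJ)/def2-SVP in the gas phase of the substituted carbon at oxygen path lies 1.5 kcal/mol below that of the substituted carbon at carbon path. The substituted carbon at oxygen path is favoured over the substituted carbon at carbon path, of the paths computed.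

Now the transition states themselves. At each one the reacting atoms form a ring of five atoms: C2, N4, O1 and the two alkyne carbons. Where do the lengths stand at the top of each path? One optimised saddle point has 2.29 Å for C2-C3 and 1.98 Å for O1-C9 at the transition state of the substituted carbon at carbon path. The rival saddle point has 2.14 Å for C2-C9 and 2.14 Å for O1-C3 at the transition state of the substituted carbon at oxygen path.

How far along is each new bond at those points? One convention to note: bond orders are Wiberg bond orders in the IAO basis, at B3LYP-D3(BJ)/def2-SVP. On that scale, C2-C3 stands at 30% of its change in bond order at the transition state of the substituted carbon at carbon path, and O1-C9 stands at 34% of its change in bond order. At the transition state of the substituted carbon at carbon path, O1-C9 and C2-C3 are about equally far along. Over on the other path, C2-C9 stands at 36% of its change in bond order at the transition state of the substituted carbon at oxygen path, and O1-C3 stands at 27% of its change in bond order. The transition state is early in both paths.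

Next question: how do the two fused products compare in energy? The reaction energy in electronic energy between the separate, relaxed molecules of the two sides at ωB97M-V/def2-TZVP//B3LYP-D3(BJ)/def2-SVP in the gas phase on the substituted carbon at carbon path, -53.2 kcal/mol, and that on the substituted carbon at oxygen path, -52.5 kcal/mol, are about the same. Last check: the barriers at the level used to build the geometries. The barrier in electronic energy above the separated molecules at B3LYP-D3(BJ)/def2-SVP in the gas phase on the substituted carbon at carbon path, 4.6 kcal/mol, and that on the substituted carbon at oxygen path, 4.3 kcal/mol, are about the same.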